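`Cl[C:10]([CH:7]=[C:9]=[O:6])=[O:5].C[C:1](c1cccc([N+](=O)[O-])c1)=[O:2]>>C[C@:1]1(c2cccc([N+](=O)[O-])c2)[O:5][C:10](Cl)=[CH:7][C:9](=[O:6])[O:2]1`

`C[C:10](=[O:5])[CH:7]=[C:9]=[O:6].C[C:1](c1cccc([N+](=O)[O-])c1)=[O:2]>>C[C:10]1=[CH:7][C:9](=[O:6])[O:2][C@:1](C)(c2cccc([N+](=O)[O-])c2)[O:5]1`

One class holds both reactions shown: taken from left to right as drawn, either one is a [4+2] cycloaddition of an alpha-oxoketene with a carbonyl compound to a 1,3-dioxin-4-one.

A single group distinguishes the two reactions: where the chloro member has a chlorine atom on C10, the methyl member has a methyl group. The left-hand side of each holds two separate molecules. One is the alpha-oxoketene, a chain in which C10 bears the varied group and a doubly bonded O5 and is joined through C7 to the ketene carbon C9, which carries O6. The other, identical in both members, is a ketone whose carbonyl carbon C1 bears O2, a methyl group and a benzene ring with a nitro group in the meta position. The right-hand side of each holds one molecule, built around a six-membered ring. Its atoms in sequence are C1, O5, C10, C7, C9 and O2. The bonds O5-C1 and C9-O2 form, and these close the ring. No bond breaks outright as drawn. C10-C7 rises to a double bond, O5-C10 drops to a single bond, C7-C9 drops to a single bond and C1-O2 drops to a single bond. On each side the varied group stands on C10, an atom whose bonds to O5 and C7 change. C10 takes part in neither new bond: it lies next to O5, an end of O5-C1, and C7 separates it from C9, an end of C9-O2.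

At neither level is a structure relaxed again: reactants and products stand as optimised at B3LYP-D3(BJ)/def2-SVP; which member has the lower, that is the more negative, reaction energy is said only for differences above 1.0 kcal/mol; one definition serves both members: right-hand side less left-hand side, taken between the separate, relaxed molecules of the two sides; the reaction energies compared are electronic ones, for the gas phase.

At B3LYP-D3(BJ)/def2-SVP the chloro member shows a reaction energy of -17.1 kcal/mol, the methyl member one of -29.5 kcal/mol; the two differ by 12.4 kcal/mol, with the methyl member the lower.

The chloro member's reaction energy at ωB97M-V/def2-TZVP amounts to -18.4 kcal/mol, the methyl member's to -29.0 kcal/mol: a difference of 10.6 kcal/mol, and the methyl member lies lower.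

Run the methyl member's reaction forwards and the chloro member's backwards, on paper: the energy of that exchange is the methyl member's reaction energy less the chloro member's.

The step from B3LYP-D3(BJ)/def2-SVP to ωB97M-V/def2-TZVP changes the reaction energy of the chloro member by -1.3 kcal/mol and that of the methyl member by +0.5 kcal/mol; the difference was -12.4 kcal/mol and becomes -10.6 kcal/mol: a change of 1.8 kcal/mol.

Within the class (824 counted pairs from 468 reactions), 0.6 kcal/mol is the median size of a difference's change, 1.3 kcal/mol that of a reaction energy's shift; in eight pairs out of ten the change is 1.4 kcal/mol or less; 551 pairs can be ranked at B3LYP-D3(BJ)/def2-SVP, and at ωB97M-V/def2-TZVP the ranking is unchanged in 472, reversed in 1 and lost, as too close, in 78; this pair is part of that count.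

Looking ahead to the next pair of this class, the difference at B3LYP-D3(BJ)/def2-SVP serves as the estimate at ωB97M-V/def2-TZVP, to within 1.4 kcal/mol eight times out of ten; the lower member stays the lower in 472 of 551 pairs that can be ranked; for a single reaction energy the median shift is 1.3 kcal/mol, two times the difference's 0.6 kcal/mol or more; the 1.4 kcal/mol reflects how the differences scatter, not how accurate either level is.

In this pair the difference changes by 1.8 kcal/mol, outside the rule's 1.4 kcal/mol; at B3LYP-D3(BJ)/def2-SVP as at ωB97M-V/def2-TZVP, the lower reaction energy belongs to the methyl member.

How often such an estimate holds was counted on some computed cases of the class; for further cases it may hold less often.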